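What sits at the reacting atoms? In `[BH3-:6][NH3+:9]` B6 and N9 are bonded to each other, and each carries three hydrogens, H6 on B6 and H9 on N9 among them. B6 has a negative formal charge and N9 a positive one. In `C/[N:1]=[CH:5]/c1cccc(OC(F)(F)F)c1` N1 bears a methyl group. C5 bears one hydrogen and an aryl ring, with a trifluoromethoxy group in the meta position.

What changes as drawn? The step is `[BH3-:6][NH3+:9].C/[N:1]=[CH:5]/c1cccc(OC(F)(F)F)c1>>[BH2:6][NH2:9].C[NH:1][CH2:5]c1cccc(OC(F)(F)F)c1`. The step drawn here, read from left to right, is a transfer of two hydrogens from an amine borane to an imine. H9-N1 forms, H6-C5 forms, H9-N9 breaks, B6-H6 breaks, and C5-N1 drops to a single bond.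

What might one forecast from these structures? The forecaster pictured hydride and proton moving in one cyclic arrangement. The forecaster reasoned that a hydridic boron-hydrogen bond and a protic nitrogen-hydrogen bond would pair with the polarized imine. The forecaster expected the trifluoromethoxy group to lower the barrier a little by making the imine carbon slightly more electrophilic. The methyl group was thought to help the imine nitrogen take up the proton. The forecaster reasoned that converting the carbon-nitrogen double bond should be strongly favourable. It expected the boron-nitrogen part to be near neutral or mildly favourable.

How high is the barrier? Throughout, barriers are counted from the separated molecules; unless something else is named they are given in electronic energy, in the gas phase, at ωB97M-V/def2-TZVP//B3LYP-D3(BJ)/def2-SVP. The calculation arrives at a 13.5 kcal/mol barrier in electronic energy above the separated molecules at ωB97M-V/def2-TZVP//B3LYP-D3(BJ)/def2-SVP in the gas phase. The blind forecast of 21.0 kcal/mol for the barrier in electronic energy above the separated molecules at ωB97M-V/def2-TZVP//B3LYP-D3(BJ)/def2-SVP in the gas phase was 7.5 kcal/mol too high.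

What happens to that figure with each kind of energy? Next in line stands an 11.7 kcal/mol barrier in electronic energy with zero-point energy above the separated molecules at ωB97M-V/def2-TZVP//B3LYP-D3(BJ)/def2-SVP in the gas phase. Enthalpy comes with a 10.9 kcal/mol barrier in enthalpy above the separated molecules at ωB97M-V/def2-TZVP//B3LYP-D3(BJ)/def2-SVP in the gas phase. The free energy brings a 23.4 kcal/mol barrier in free energy (harmonic, 1 atm) above the separated molecules at ωB97M-V/def2-TZVP//B3LYP-D3(BJ)/def2-SVP in the gas phase. The treatment of low modes yields a 23.9 kcal/mol barrier in free energy (low modes after Grimme, 1 atm) above the separated molecules at ωB97M-V/def2-TZVP//B3LYP-D3(BJ)/def2-SVP in the gas phase.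

And the standard state? The standard state of a free energy names the concentration or pressure at which each species is counted, and for dissolved species that is a fixed concentration. Under that convention stands a 21.5 kcal/mol barrier in free energy (harmonic, 1 M) above the separated molecules at ωB97M-V/def2-TZVP//B3LYP-D3(BJ)/def2-SVP in the gas phase. The low-mode treatment under the same convention leaves a 22.0 kcal/mol barrier in free energy (low modes after Grimme, 1 M) above the separated molecules at ωB97M-V/def2-TZVP//B3LYP-D3(BJ)/def2-SVP in the gas phase.

From where else can the climb be counted? The two partners also form a complex, and that complex offers a second zero. This zero brings a 23.6 kcal/mol barrier in electronic energy above the complex of the two partners at ωB97M-V/def2-TZVP//B3LYP-D3(BJ)/def2-SVP in the gas phase. The same saddle point has a 22.3 kcal/mol barrier in free energy (harmonic, 1 atm) above the complex of the two partners at ωB97M-V/def2-TZVP//B3LYP-D3(BJ)/def2-SVP in the gas phase.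

How far apart do the two zeros lie? Counted from the complex of the two partners the barrier in electronic energy at B3LYP-D3(BJ)/def2-SVP in the gas phase is 13.8 kcal/mol higher than counted from the separated molecules. Keep basis-set superposition in mind: with a double-zeta basis, partners that sit close use each other's basis functions, so the complex and the saddle point both come out a few kcal/mol too low relative to the separated molecules.

Where does the step lead? As for the overall balance, the blind forecast of -22.0 kcal/mol for the reaction energy in electronic energy between the separate, relaxed molecules of the two sides at ωB97M-V/def2-TZVP//B3LYP-D3(BJ)/def2-SVP in the gas phase was 3.6 kcal/mol too high. The two sides show a reaction energy in electronic energy between the separate, relaxed molecules of the two sides at ωB97M-V/def2-TZVP//B3LYP-D3(BJ)/def2-SVP in the gas phase that comes to -25.6 kcal/mol. The path closes with a reaction energy in electronic energy between the minima at the two ends of the path at ωB97M-V/def2-TZVP//B3LYP-D3(BJ)/def2-SVP in the gas phase that comes to -20.9 kcal/mol. The calculation also yields a reaction energy in electronic energy between the minima at the two ends of the path at B3LYP-D3(BJ)/def2-SVP in the gas phase that comes to -17.9 kcal/mol.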